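How high is the barrier of the step `CCOC(=O)[C@H]1[C@H](C)[C@H:7]2[CH:8]=[CH:6][C@@H:4]1[N:9]=[N:2]2>>CCOC(=O)[C@H]1[C@H](C)[CH:7]=[CH:8][CH:6]=[CH:4]1.[N:2]#[N:9]`, and how do its bonds change along the path?

C4 carries N9 and is bonded to the ring carbon that bears the ester group. C7 carries N2 and is bonded to the ring carbon that bears the methyl group, and these two substituted carbons are bonded to each other. N9 and N2 join C4 to C7 through one bridge, and C6 and C8 join them through the other, with C6 on C4 and C8 on C7. The drawing shows that C7-N2 and N9-C4 break, so two bonds are lost. C7-C8 and C4-C6 rise to double bonds, and C6-C8 drops to a single bond. N2-N9 is drawn double on the left and triple on the right.

The step drawn here, read from left to right, is a retro-Diels-Alder loss of dinitrogen from the bridged adduct of an azine and an alkene or allene.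

The forecaster reasoned, mistakenly, that the ester group would stabilise radical character at C4 a little better than the methyl group would at C7; in fact a saturated carbon separates the ester from C4, so the two cannot conjugate. It expected N9-C4 to run slightly ahead of C7-N2. The step should still be concerted, with one transition state and no intermediate, so it should run in one stage. The forecaster argued that forming dinitrogen and a conjugated diene should make the step exothermic, so the transition state should come early. The forecaster judged the barrier by analogy with related losses of dinitrogen, and it assumed a figure typical of them.

Now the path itself. Unless the sentence names something else, read every energy as electronic energy at B3LYP-D3(BJ)/def2-SVP in the gas phase and every barrier as measured from the minimum at the reactant end of the path. Charges are IAO charges and bond orders are Wiberg bond orders in the IAO basis.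

The bonds to watch are C7-N2 and N9-C4. 1% of the way along the stretch of the path in which the bonds change, the electronic energy at B3LYP-D3(BJ)/def2-SVP in the gas phase lies 1.2 kcal/mol above the minimum at the reactant end of the path; C7-N2 measures 1.57 Å (bond order 0.88), N9-C4 measures 1.58 Å (0.87).

Where does the transition state lie? The transition state is reached at 25% of the stretch of the path in which the bonds change. The blind forecast that the transition state would be early holds: the two breaking bonds have made 36% of their change in bond order at the transition state, on average: by that measure (under 40% early, over 60% late) it is early; where it lies on the way, in per cent of the stretch, is another measure.

How high is the barrier? The calculation gives a 10.1 kcal/mol barrier above the minimum at the reactant end of the path, in electronic energy at ωB97M-V/def2-TZVP//B3LYP-D3(BJ)/def2-SVP in the gas phase. The path's own barrier is a 6.6 kcal/mol barrier above the minimum at the reactant end of the path, in electronic energy at B3LYP-D3(BJ)/def2-SVP in the gas phase. The blind forecast of 32.0 kcal/mol for the barrier in electronic energy above the minimum at the reactant end of the path at B3LYP-D3(BJ)/def2-SVP in the gas phase lies 25.4 kcal/mol over the calculated value.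

Do the two breaking bonds change one after the other? The blind forecast that N9-C4 would change before C7-N2 along the path does not hold: along the path N9-C4 and C7-N2 change together. At the transition state, N9-C4 and C7-N2 are about equally far along. As for the shape of the path, the blind forecast that the path would run in one stage holds: along the path the bonds change in one stage.

Back on the path, the atoms to look at are still C7, N2, N9 and C4. 50% of the way along the stretch of the path in which the bonds change, the electronic energy at B3LYP-D3(BJ)/def2-SVP in the gas phase lies 2.2 kcal/mol below the minimum at the reactant end of the path; C7-N2 measures 2.07 Å (bond order 0.27), N9-C4 measures 2.08 Å (0.26).

The point at 50% of that stretch is not the path's end: its energy stands 34.3 kcal/mol above the minimum at the product end of the path. The whole step comes out at a -36.5 kcal/mol reaction energy between the minima at the two ends of the path, in electronic energy at B3LYP-D3(BJ)/def2-SVP in the gas phase.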